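What does swapping the methoxymethyl group on the ring for an isopropyl group do to this rearrangement?

Begin with the bonds that have to be made and broken, and read them off the reaction as drawn, `COCc1cn[c:2]([O:6]/[CH:8]=[N:3]/C)nc1>>COCc1cn[c:2]([N:3](C)[CH:8]=[O:6])nc1`. C2-N3 forms and C2-O6 breaks. C2 is the ring carbon between the two ring nitrogens. The chain on C2 runs from O6 through C8 to N3, and N3 bears a methyl group. C8 keeps its hydrogen and stays bonded to both O6 and N3. Within that chain, O6-C8 rises to a double bond and C8-N3 drops to a single bond. The product carries N3 on C2, and O6 ends as the oxygen of a formyl group on N3.

Now the one change. The methoxymethyl member starts from `C/[N:3]=[CH:8]/[O:6][c:2]1ncc(COC)cn1`, the isopropyl member from `C/[N:3]=[CH:8]/[O:6][c:2]1ncc(C(C)C)cn1`. The ring and the chain are identical in both. The varied group stands on the ring carbon across from C2. It sits on no atom that gains or loses a bond, and on no neighbour of one: a ring nitrogen and a ring carbon lie between it and C2.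

Two questions are open. Does a change at that position reach the barrier at all? And does it reach the transition state, in the lengths of the two bonds or in how far each has come?

The barrier comes next. What follows is electronic energy at ωB97M-V/def2-TZVP on geometries from B3LYP-D3(BJ)/def2-SVP in the gas phase, with each barrier counted from the reactant at its lowest located minimum, wherever nothing else is named. From the methoxymethyl member to the isopropyl member the barrier in electronic energy above the reactant at its lowest located minimum at ωB97M-V/def2-TZVP//B3LYP-D3(BJ)/def2-SVP in the gas phase goes up by 1.3 kcal/mol, from 35.3 kcal/mol to 36.6 kcal/mol.

Now look at the transition state of each member, at C2-N3 and at C2-O6. How long is each bond there, and how much of its change in bond order has each made? The bond orders are of Wiberg's kind, in the IAO basis, at B3LYP-D3(BJ)/def2-SVP. For these two bonds, the two members are about the same in the C2-N3 distance, the C2-O6 distance, the share of its change in bond order that C2-N3 has made and the share of its change in bond order that C2-O6 has made, all at the transition state.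

Where along the path does the saddle point stand? The transition state is central in both members.

Where does the step end? As computed, the reaction energy in electronic energy between the reactant and the product, each at its lowest located minimum at ωB97M-V/def2-TZVP//B3LYP-D3(BJ)/def2-SVP in the gas phase for the methoxymethyl member, -23.9 kcal/mol, and that for the isopropyl member, -23.8 kcal/mol, are about the same.

A second pair of barriers stands beside the first, and in the calculation the barrier in electronic energy above the reactant at its lowest located minimum at B3LYP-D3(BJ)/def2-SVP in the gas phase for the methoxymethyl member, 34.2 kcal/mol, is lower than that for the isopropyl member, 35.3 kcal/mol.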